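The question set is to follow this step along its path, from the reactant end to the product end, and to state where its transition state lies and how high its barrier is: `COC(=O)[N-:2]/[N+:6](C)=[N:3]/C.C[C:4]#[C:1]CC#N>>COC(=O)[N:2]1[N:6](C)[N:3](C)[C:4](C)=[C:1]1CC#N`.

Five atoms make up the ring in which the bonds change: N2, N6 and N3 of the azimine `C/[N:3]=[N+:6](\C)[N-:2]C(=O)OC`, and C4 and C1 of the alkyne `C[C:4]#[C:1]CC#N`. N2 bears the methyl ester group and the formal negative charge. N6, the central nitrogen, bears a methyl group and the formal positive charge; it is joined to N2 by a single bond and to N3 by a double bond. N3 bears a methyl group of its own. In the alkyne, C4 bears a methyl group, C1 bears a methylene group that carries the cyano group, and a triple bond joins the two carbons. The step drawn here, read from left to right, is a 1,3-dipolar cycloaddition of an azimine to an alkyne.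

Two bonds form, N3-C4 and N2-C1. N3-N6 drops to a single bond. The triple bond C4-C1 becomes a double bond. The drawn product `COC(=O)[N:2]1[C:1](CC#N)=[C:4](C)[N:3](C)[N:6]1C` is a five-membered ring in which N6 stands between N2 and N3, and the formal charges on N2 and N6 are gone.

With the labels and the drawn bonds in hand, the path can be followed. Unless something else is named, an energy here is an electronic energy at B3LYP-D3(BJ)/def2-SVP in the gas phase, and a barrier is counted from the complex of the two partners. The bond orders are of Wiberg's kind, in the IAO basis and the charges are IAO charges.

The atoms to watch are N3 and C4, and N2 and C1. 1% into the stretch of the path in which the bonds change, the electronic energy at B3LYP-D3(BJ)/def2-SVP in the gas phase stands at 8.3 kcal/mol above the complex of the two partners; N3-C4 is 2.67 Å long (bond order 0.05), N2-C1 is 2.54 Å long (0.06).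

Where does the transition state lie? The transition state lies at 43% of the stretch of the path in which the bonds change.

How high is the barrier? The calculation gives a barrier in electronic energy above the complex of the two partners at B3LYP-D3(BJ)/def2-SVP in the gas phase that comes to 17.4 kcal/mol. Beside it stands a barrier in electronic energy above the complex of the two partners at ωB97M-V/def2-TZVP//B3LYP-D3(BJ)/def2-SVP in the gas phase that comes to 21.3 kcal/mol.

How far have the bond changes come at the transition state? Judged by how far the bond changes have come at the transition state, 31% on average (under 40% early, over 60% late), the transition state is early; the per cent of the stretch says where it lies on the way, which is another measure. Along the path the bonds change in one stage.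

Beyond the transition state, the atoms to look at again are N3 and C4, and N2 and C1. 98% into the stretch of the path in which the bonds change, the electronic energy at B3LYP-D3(BJ)/def2-SVP in the gas phase stands at 31.1 kcal/mol below the complex of the two partners; N3-C4 is 1.52 Å long (bond order 1.01), N2-C1 is 1.54 Å long (0.95). The point at 98% of that stretch is not the path's end: its energy stands 19.9 kcal/mol above the minimum at the product end of the path. The step comes with a -51.0 kcal/mol reaction energy in electronic energy between the minima at the two ends of the path at B3LYP-D3(BJ)/def2-SVP in the gas phase.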